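`c1cc(-c2n[c:2]([O-:6])c(s2)CC(OC)=O)ccc1.C[CH2:1][Br:9]`

The forecaster thought first of the charge on O6 when shown `c1cc(-c2n[c:2]([O-:6])c(s2)CC(OC)=O)ccc1.C[CH2:1][Br:9]>>c1c(cccc1)-c1n[c:2](c(s1)CC(OC)=O)[O:6][CH2:1]C.[Br-:9]`.

In kind, the step is a substitution of halide by an aryloxide.

The substrate has a five-membered ring that holds sulfur and nitrogen. A phenyl group stands on the ring carbon between those two atoms, and a side chain with an ester group stands on the ring carbon next to sulfur. O6 is attached to C2, the ring carbon next to nitrogen. In the bromoethane, C1 carries Br9 and a methyl group. As drawn, O6-C1 forms and C1-Br9 breaks.

What kind of oxygen would attack C1? The forecaster reasoned that the charge would spread from O6 into the ring, and mistakenly took it to spread on into the phenyl group, though ordinary resonance carries it only to the ring carbon that bears the side chain. It argued that the sulfur and the ester group would help to stabilize that charge. It concluded that O6 would be much less basic than the oxygen of a simple alkoxide.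

What should that mean for the barrier? The forecaster reasoned that such an oxygen would face a barrier above that of a hard oxyanion. It thought the methyl group on C1 would add a little more. It also expected weak contacts between the ester group and the hydrogens of the bromoethane to be partly given up at the transition state.

How long should the two changing bonds be at the saddle point? The forecaster reasoned that a stabilized nucleophile and a moderately exothermic reaction would give a fairly balanced transition state. It expected C1-Br9 to stretch past its normal length. O6-C1 should remain long compared with its length in the product.

Now the calculation. OrbMol v2 (a neural network potential) supplied the energies and geometries. Gas-phase electronic energy is meant, counted from the complex of both partners, save where noted.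

How high is the climb? This step has a barrier of 14.3 kcal/mol. The blind guess of 16.0 kcal/mol for the barrier lay 1.7 kcal/mol too high. A single starting conformer stands behind the barrier.

What happens to the charge and to the bonds at the transition state? GFN2-xTB yielded both the charges and the Wiberg bond orders. The substrate has given up charge at the transition state, and the bromoethane has taken up charge at the saddle point. The two bonds that change as drawn show an O6-C1 bond order of 0.30 in the transition structure and a C1-Br9 bond order of 0.53. On the ring side of the oxygen, the calculation gives a C2-O6 bond order of 1.33.

And the distances? For the bond to bromine, the computed structures have C1-Br9 at 1.98 Å in the path's first minimum and a C1-Br9 distance of 2.45 Å in the transition state. The guess of 2.38 Å for C1-Br9 lay 0.07 Å too short.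

For the new bond to oxygen, the optimised structures have O6-C1 at 1.46 Å at the path's product end and an O6-C1 distance of 2.07 Å in the transition state. The guess of 2.00 Å for O6-C1 was 0.07 Å too short. The potential imitates ωB97M-V with def2-TZVPD.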